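How far has each of the four forming and breaking bonds come at the one saddle point through which a formate ester gives three molecules? The case is `C[C:5](N)([O:1][CH:4]=[O:8])[CH3:6]>>[O+:8]#[C-:4].C[C:5](N)=[O:1].[CH4:6]`. In the reactant `C[C:5]([CH3:6])(N)[O:1][CH:4]=[O:8]` the carbon C5 carries an amino group, two methyl groups and the oxygen O1, and O1 is bonded to the formyl carbon C4, which holds H4 and the carbonyl oxygen O8. The products are carbon monoxide `[C-]#[O+]`, acetamide `CC(N)=O` and methane `C`.

The drawn structures fix the bookkeeping. C5-C6 breaks, which takes one methyl group off C5. C4-H4 breaks and C6-H4 forms, so the formyl hydrogen is found on that methyl carbon in the product. C4-O1 breaks, which separates the formyl carbon from the ester oxygen. C5-O1 rises to a double bond, the carbonyl of the amide, and C4-O8 rises to the triple bond of carbon monoxide. The reacting atoms O1, C4, H4, C6 and C5 form a ring of five atoms at the transition state.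

Where does H4 sit between its two carbons, and what separations do the two heavy-atom bonds show? For the hydrogen, the calculation gives that C6-H4 at the transition state, 1.48 Å, is longer than C4-H4, 1.29 Å. The heavy-atom bonds of the ring appear as C5-C6 at 2.35 Å at the transition state and C4-O1 at 1.61 Å.

Lengths of different kinds of bond are awkward to set against one another, and bond orders serve here; charges are IAO charges and bond orders are Wiberg bond orders in the IAO basis, at B3LYP-D3(BJ)/def2-SVP on the data set's geometries. On the two bonds to H4 the calculation gives that C4-H4 has made 37% of its change in bond order at the transition state, and C6-H4 has made 36% of its change in bond order. C4-H4 and C6-H4 are about equally far along at the transition state. For the methyl carbon and its former partner, C5-C6 has made 64% of its change in bond order at the transition state, and at the transition state, C4-H4 is less advanced than C5-C6. For the ester linkage, C4-O1 has made 40% of its change in bond order at the transition state. What charge does the methyl carbon carry in this arrangement? The calculation assigns a charge of -0.64 e on C6 and a charge of 0.39 e on C5. As to where the saddle point stands between the two sides, on average the four forming and breaking bonds stand at 44% of their change in bond order, and this is a central transition state.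

How high is the saddle point, and how do the two sides compare? For the energies, the level is B3LYP-D3/TZVP in the gas phase and the energies are given in electronic energy, unless something else is named; a barrier is counted from the reactant as the data set optimised it on its own. Bond orders and charges are ours, at B3LYP-D3(BJ)/def2-SVP on the geometries of the RGD1 data set; the energies are that set's own, at B3LYP-D3/TZVP; the set assigned the saddle point to this reaction with a trained classifier, and it reports no path followed from it at a DFT level. The calculation gives a 74.1 kcal/mol barrier in electronic energy at B3LYP-D3/TZVP in the gas phase (above the reactant as the data set optimised it on its own). Between the ester and its three fragments it gives a reaction energy of 3.0 kcal/mol in electronic energy at B3LYP-D3/TZVP in the gas phase (between the molecules of the two sides, each as the data set optimised it on its own). For the back reaction, in which three molecules meet, the calculation gives a reverse barrier in electronic energy at B3LYP-D3/TZVP in the gas phase (above the separate products, each as the data set optimised it on its own) that comes to 71.2 kcal/mol.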